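Read as drawn, the two cases share one aldehyde, `[O:1]=[CH:6]CF`, whose carbonyl carbon C6 bears a fluoromethyl group and whose oxygen O1 bears no group at all. The parent reaction is `[CH2:5]=[CH:2][CH:8]=[CH2:7].FC[CH:6]=[O:1]>>FC[C@@H:6]1[CH2:5][CH:2]=[CH:8][CH2:7][O:1]1`. Here the diene `[CH2:5]=[CH:2][CH:8]=[CH2:7]` ends in two methylene carbons, C5 and C7, and its central atoms C2 and C8 each bear one hydrogen. C5-C6 forms and C7-O1 forms, which closes a six-membered ring holding one oxygen. In the same drawing C2-C8 rises to a double bond, while C5-C2, C8-C7 and C6-O1 each drop to a single bond.

The variation lies in one group. In the diene `[CH2:5]=[CH:2]/[CH:8]=[CH:7]/c1ccco1`, C7 carries a 2-furyl ring in place of one hydrogen, and that ring stands directly on an atom that gains a bond. The product, `FC[C@@H:6]1[CH2:5][CH:2]=[CH:8][C@H:7](c2ccco2)[O:1]1`, keeps the ring on C7.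

From these structures the forecaster expected C5 to reach C6 ahead of the carbon-oxygen closure, because the fluoromethyl group should make C6 the electrophilic end. Positive charge would then gather toward C7, with the negative end on oxygen. The forecaster reasoned that a furyl ring on C7 would spread this charge, and that it would raise the diene's highest filled orbital toward the empty orbital of the carbonyl. The forecaster concluded that the 2-furyl member would have the lower barrier, and it judged by how much.

What follows is electronic energy at ωB97M-V/def2-TZVP on geometries from B3LYP-D3(BJ)/def2-SVP in the gas phase, with each barrier counted from the separated molecules, wherever nothing else is named. The blind forecast that the 2-furyl member would have the lower barrier holds: the barrier in electronic energy above the separated molecules at ωB97M-V/def2-TZVP//B3LYP-D3(BJ)/def2-SVP in the gas phase for the 2-furyl member, 20.2 kcal/mol, is lower than that for the hydrogen member, 22.3 kcal/mol. Between the members, the barrier in electronic energy above the separated molecules at ωB97M-V/def2-TZVP//B3LYP-D3(BJ)/def2-SVP in the gas phase of the 2-furyl member lies 2.1 kcal/mol below that of the hydrogen member. For the size of that gap, the blind forecast of 3.0 kcal/mol for the gap by which the 2-furyl member would lie below the other, both barriers taken in electronic energy above the separated molecules at ωB97M-V/def2-TZVP//B3LYP-D3(BJ)/def2-SVP in the gas phase, came out 0.9 kcal/mol too large, which counts as a hit.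

What then differs at the transition states? The group stands on C7, and the bond to ask about next is C7-O1, with C5-C6 beside it. By bond order is meant the Wiberg bond order in the IAO basis, by charge the IAO charge, at B3LYP-D3(BJ)/def2-SVP. For this pair of bonds, C5-C6 is further along than C7-O1 at the transition state of the 2-furyl member. How evenly do the two bonds change in each member? The synchronicity at the transition state of the hydrogen member, 0.86, is larger than that at the transition state of the 2-furyl member, 0.63. The two members are about the same in the mean share of their change in bond order that the two forming bonds have made, the charge on C5 and the charge on C6, all at the transition state. Where the step ends, the reaction energy in electronic energy between the separate, relaxed molecules of the two sides at ωB97M-V/def2-TZVP//B3LYP-D3(BJ)/def2-SVP in the gas phase for the hydrogen member, -29.8 kcal/mol, is lower than that for the 2-furyl member, -24.9 kcal/mol.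

Two atoms remain, the two ends of C7-O1. At the carbon end, the charge on C7 at the transition state of the 2-furyl member, -0.03 e, is more positive than that at the transition state of the hydrogen member, -0.13 e. At the oxygen end, the charge on O1 at the transition state of the 2-furyl member, -0.50 e, is more negative than that at the transition state of the hydrogen member, -0.45 e.

Does the charge on O1 go along with the barrier here?

In this pair the lower barrier in electronic energy above the separated molecules at ωB97M-V/def2-TZVP//B3LYP-D3(BJ)/def2-SVP in the gas phase goes with the more negative charge on O1 at the transition state.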